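What barrier and what transition state does the step `O=[C:5]([N:2]=[N+:9]=[N-:3])[c:8]1cccc(-c2ccccc2Cl)c1>>[N:3]#[N:9].O=[C:5]=[N:2][c:8]1cccc(-c2ccccc2Cl)c1` have?

The forecaster pictured one transition state in which the ring at C8 would slide over C5 toward N2 while N2-N9 would part. The step drawn here, read from left to right, is a Curtius rearrangement. In the reactant C5 carries the oxygen, the ring carbon C8 and the azide chain, which starts at N2. N9 stands in the middle of that chain with a formal positive charge, and N3 stands at its end with a formal negative charge. The ring of C8 bears a second benzene ring at the position meta to C8, and that second ring has a chlorine ortho to the link. In the products N9 and N3 leave as dinitrogen, and C8 is bonded to N2 while C5 keeps its oxygen.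

The forecaster reasoned that the biaryl link at the meta position should be only weakly conjugated with C8. It reasoned that the chlorine on the remote ring should count for even less, so the barrier should lie close to that of a plain aroyl azide. The forecaster expected the ring's pi system to donate into the bridging position, and that donation should keep the barrier below that of a migrating alkyl group. The forecaster argued that the dinitrogen triple bond and the cumulated isocyanate should supply a large driving force. It concluded that the transition state should sit before the midpoint with respect to the new bond. The forecaster expected N2-N9 to be far along in its cleavage. The forecaster judged the transition state central after weighing both coordinates. At that point C8-N2 should still be long, and C8-C5 should have stretched by a limited amount.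

The calculation locates a saddle point with a single imaginary frequency of 588i cm-1. The forming bond is measured by C8-N2 at 1.39 Å at the product end of the path and C8-N2 at 2.12 Å at the transition state. The forecast of 2.05 Å for C8-N2 came out 0.07 Å too short, which counts as a hit. For the breaking bond the geometries give C8-C5 at 1.49 Å at the reactant end of the path and C8-C5 at 1.56 Å at the transition state. The forecast of 1.72 Å for C8-C5 came out 0.16 Å too long. In the azide chain the optimised structures have N2-N9 at 1.24 Å at the reactant end of the path and N2-N9 at 1.75 Å at the transition state.

The bond orders are of Wiberg's kind, in the IAO basis and the charges are IAO charges, at B3LYP-D3(BJ)/def2-SVP. How far has each bond come? The electron count gives C8-N2 with a bond order of 0.18 at the transition state, C8-C5 with a bond order of 0.80 and N2-N9 with a bond order of 0.53. C8-N2 has covered 16% of the way to its product bond order. C8-C5 has covered 22% of the way to its product bond order. N2-N9 has covered 64% of the way to its product bond order. On average the three forming and breaking bonds stand at 34% of their change in bond order. The blind forecast that the transition state would be central does not hold: the transition state is early. The middle nitrogen of the chain has N9 with a charge of 0.36 e at the reactant end of the path and N9 with a charge of 0.15 e at the transition state. In the motion across the saddle point, of the stretching of the three forming and breaking bonds in the imaginary mode, N2-N9 makes up 70%. Along the path the bonds change in one stage.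

Now the energies: what follows is free energy (low modes after Grimme, 1 M) at B3LYP-D3(BJ)/def2-TZVP on geometries from B3LYP-D3(BJ)/def2-SVP in the gas phase wherever nothing else is named, with each barrier counted from the minimum at the reactant end of the path. The step as a whole comes to a reaction energy of -55.6 kcal/mol in free energy (low modes after Grimme, 1 M) between the minima at the two ends of the path at B3LYP-D3(BJ)/def2-TZVP//B3LYP-D3(BJ)/def2-SVP in the gas phase. How high is the climb? With the saddle point and the minima on both sides kept as optimised at B3LYP-D3(BJ)/def2-SVP, the barrier in free energy (low modes after Grimme, 1 M) above the minimum at the reactant end of the path in the gas phase comes to 36.7 kcal/mol at B3LYP-D3(BJ)/def2-SVP, 27.6 kcal/mol at ωB97M-V/def2-TZVP, 39.0 kcal/mol at ωB97X-D/def2-SVP, 32.3 kcal/mol at ωB97X-D/def2-TZVP and 29.9 kcal/mol at B3LYP-D3(BJ)/def2-TZVP. The blind forecast of 28.5 kcal/mol for the barrier in free energy (low modes after Grimme, 1 M) above the minimum at the reactant end of the path at B3LYP-D3(BJ)/def2-TZVP//B3LYP-D3(BJ)/def2-SVP in the gas phase came out 1.4 kcal/mol too low, which counts as a hit.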